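`O=[C:3]=[C:6](Cl)Cl.CC(C)(C(=O)C(F)(F)F)[C:1]#[CH:4]`

Which bonds have to be made, and which broken? Look for C6-C1 and C3-C4 in `O=[C:3]=[C:6](Cl)Cl.CC(C)(C(=O)C(F)(F)F)[C:1]#[CH:4]>>CC(C)(C(=O)C(F)(F)F)[C:1]1=[CH:4][C:3](=O)[C:6]1(Cl)Cl`. As drawn, from left to right, this step is a [2+2] cycloaddition of a ketene with an alkyne to a cyclobutenone.

What are you looking at on the left? One molecule is dichloroketene, `O=[C:3]=[C:6](Cl)Cl`. Its C3 carries the oxygen through a double bond and is double-bonded to C6 as well, and C6 carries two chlorine atoms. The other molecule is the alkyne `[CH:4]#[C:1]C(C)(C)C(=O)C(F)(F)F`. Its terminal carbon C4 bears a hydrogen and is triple-bonded to C1. And what hangs on C1? A carbon with two methyl groups and a carbonyl group, and that carbonyl carbon bears a trifluoromethyl group.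

What do you find on the right? One molecule, `CC(C)(C(=O)C(F)(F)F)[C:1]1=[CH:4][C:3](=O)[C:6]1(Cl)Cl`, built around a four-membered ring of carbon atoms. Now pair the atoms up. C6-C1 forms between the chlorine-bearing carbon of the ketene and the substituted carbon of the alkyne. C3-C4 forms between the carbonyl carbon of the ketene and the terminal carbon of the alkyne.

Is any link between two atoms gone? None: every pair of atoms bonded on the left is still bonded on the right. What disappears is multiple bonding. C6-C3 drops to a single bond, and C4-C1, a triple bond on the left, is a double bond in the ring. Where does that leave the ring atoms? They run C1, C4, C3, C6, with the carbonyl at C3 and both chlorine atoms at C6.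

Reaction energies are differences between the separate, relaxed molecules of the two sides; electronic energies in the gas phase are used throughout; the geometries come from B3LYP-D3(BJ)/def2-SVP and stay the same at both levels. At B3LYP/def2-SVP this step's reaction energy is -51.5 kcal/mol; at B3LYP-D3(BJ)/def2-SVP it is -60.9 kcal/mol: a shift of -9.4 kcal/mol. Over 108 counted steps of this class, the same change of level shifts the reaction energy by -6.2 kcal/mol in the median, by -8.9 kcal/mol to -4.2 kcal/mol in eight of ten; this step, one of those counted, lies under that span. Given a further step of the class, the estimate of the reaction energy at B3LYP-D3(BJ)/def2-SVP is the value at B3LYP/def2-SVP less 6.2 kcal/mol, with a margin of 2.7 kcal/mol (how far that span reaches from its median); such a margin covers the move from one level to the other and says nothing of the error left at the second. Applied to this step, the rule turns -51.5 kcal/mol into -57.7 kcal/mol (less 6.2 kcal/mol); the calculation at B3LYP-D3(BJ)/def2-SVP has -60.9 kcal/mol; the difference, 3.2 kcal/mol, is outside the margin; without the median shift the two values lie 9.4 kcal/mol apart.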